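The step as drawn: `N[c:5]1[n:1][nH][c:4](N)[c:9]1N>>N[C:5]1=[C:9](N)[C:4]2(N)N[N:1]12`. Sorted by what happens to the bonds, this step stands with steps that start from one molecule, from two public data sets, recomputed at one level, in which likewise a carbon-nitrogen bond forms, an aromatic carbon-carbon bond becomes a double bond, an aromatic carbon-carbon bond becomes a single bond, two aromatic carbon-nitrogen bonds become single bonds and an aromatic nitrogen-nitrogen bond becomes a single bond. The class takes in which changing bonds share an atom and leaves out all else in a structure; in size the members go up to 10 non-hydrogen atoms.

C4-N1 is the one bond to be made, and no bond has to be broken outright. C4-C9 drops to a single bond, C5-N1 drops to a single bond, and C5-C9 rises to a double bond. The starting material is one molecule, a pyrazole: a five-membered aromatic ring of three carbons and two adjacent nitrogens. Going round it, N1 is joined to C5, C5 to C9, C9 to C4, C4 to the ring nitrogen that carries hydrogen, and that nitrogen back to N1. C4 and N1 are both neighbours of that nitrogen, so the new bond spans it. C4, C5 and C9 each bear an amino group, and N1 bears only its two ring bonds. The product is a fused bicycle with C4-N1 as the shared edge of two new rings: a three-membered ring closed by the nitrogen that carries hydrogen, and a four-membered ring through C9 and C5. C4 is now a saturated carbon with four single bonds, N1 has three ring bonds, and C5 and C9 are the two ends of the double bond, each with its amino group.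

In this class one molecule passes through the saddle point; its barriers here are measured from the minimum at the reactant end of the path, at B3LYP-D3(BJ)/def2-SVP, gas phase, on that level's own geometries and harmonic frequencies. A barrier with zero-point energy is the electronic barrier plus the change in the energy that vibrations retain at absolute zero. -2.0 kcal/mol: that is the correction of this step, whose barrier is 83.7 kcal/mol in electronic energy and 81.7 kcal/mol with zero-point energy. Among 54 steps of this class the correction runs from -3.4 kcal/mol to -2.2 kcal/mol in four cases of five, with -2.9 kcal/mol as its median; the step told here lies over that range. To estimate a further step of this class, take 2.9 kcal/mol off its electronic barrier and expect to be within 0.7 kcal/mol, as for at least four in five counted steps. What the median correction gives here, 80.8 kcal/mol, misses the computed 81.7 kcal/mol by 0.9 kcal/mol: outside the margin.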